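`Clc1ccc([C:1](=[O:5])[SiH3:8])cc1`

The bonds to be made and broken are those among the labelled atoms C1, O5 and Si8 in `Clc1ccc([C:1](=[O:5])[SiH3:8])cc1>>Clc1ccc([C:1][O:5][SiH3:8])cc1`. As drawn, from left to right, this step is a 1,2-shift of silicon from carbon to oxygen in an acylsilane. The reactant `[O:5]=[C:1]([SiH3:8])c1ccc(Cl)cc1` is a single neutral molecule, and the three labelled atoms form one unit attached to a benzene ring. C1 is the carbonyl carbon. It has three neighbours: O5 through a double bond, Si8 through a single bond, and a carbon of the benzene ring through a single bond. O5 is bonded to C1 alone and bears no other group. Si8 carries three hydrogens, and its fourth bond runs to C1. The benzene ring bears a chlorine para to the ring carbon joined to C1. One bond forms, one breaks, and a third changes its order. Si8-O5 forms, a bond absent from the reactant. Si8-C1 breaks in the same step. C1-O5 drops to a single bond. As drawn, the bonds to hydrogen, the bonds of the ring and the bond to chlorine stay as they are, and the bond from the ring to C1 stands on both sides of the change. Both structures hold the same atoms, which makes reactant and product isomers. The product `[SiH3:8][O:5][C:1]c1ccc(Cl)cc1` has a new silicon-oxygen bond: O5 now bears C1 and Si8, and C1 bears O5 and the ring carbon, two bonds in all, with no formal charge drawn on it. In this class one molecule passes through the saddle point; level, geometries and harmonic frequencies: B3LYP-D3(BJ)/def2-SVP, gas phase; both barriers count from the reactant at its lowest located minimum. The energy that vibrations keep at absolute zero, the zero-point energy, differs between starting point and saddle point: that difference is added. A correction of -0.3 kcal/mol leads from 34.9 kcal/mol in electronic energy to 34.6 kcal/mol with zero-point energy. 81 reactions counted for the class: a median correction of -0.7 kcal/mol, four in five between -1.1 kcal/mol and -0.4 kcal/mol. A margin of 0.4 kcal/mol around the electronic barrier less 0.7 kcal/mol took in at least four in five of these reactions: keep it for a further reaction. Here: 34.2 kcal/mol with the median correction, 34.6 kcal/mol by the calculation: 0.4 kcal/mol apart, inside the margin.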